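Look at what sits on the reacting atoms in this drawing: `CO/[CH:8]=[CH:5]/[CH:9]=[CH2:4].N#C[C:6]#[CH:3]>>CO[C@H:8]1[CH:5]=[CH:9][CH2:4][CH:3]=[C:6]1C#N`. As drawn, from left to right, this step is a Diels-Alder reaction with an alkyne as the dienophile. The diene is an open chain of four carbons in the order C8, C5, C9, C4. C5-C8 and C4-C9 are its two double bonds, and C9-C5 is the single bond between them. C8, at one end of the chain, carries a methoxy group through its oxygen, along with one hydrogen. C4, at the other end, is a bare methylene end with two hydrogens. The inner carbons C5 and C9 carry one hydrogen each. The other molecule is a short alkyne: C3 and C6 are joined by a triple bond, C6 carries a cyano group and C3 carries one hydrogen. Each end of the alkyne therefore differs from the other, and each end of the diene does too. Two bonds form between the molecules. C4-C3 forms between the methylene end and the alkyne carbon with the hydrogen. C8-C6 forms between the carbon with the methoxy group and the alkyne carbon with the cyano group. Within the diene, C5-C8 drops to a single bond, C4-C9 drops to a single bond, and C9-C5 rises to a double bond. C3-C6 drops from a triple bond to a double bond. At the saddle point the reacting atoms form a ring of six atoms. The product has a new six-membered carbon ring with two double bonds in it, and the methoxy group stands on C8, now a drawn stereocentre, directly beside C6, which bears the cyano group. Electronic energies in the gas phase, barriers from the separated molecules; both levels on geometries from B3LYP-D3(BJ)/def2-SVP. Between B3LYP/def2-SVP and B3LYP-D3(BJ)/def2-SVP this step's barrier moves by -8.0 kcal/mol: from 17.2 kcal/mol to 9.2 kcal/mol. Of its class 78 steps are computed alike: for them that move has a median of -8.5 kcal/mol, and eight of ten lie between -9.8 kcal/mol and -7.3 kcal/mol: this step lies inside that span. What to allow for on a next step of this class computed alike: 1.3 kcal/mol around the barrier at B3LYP/def2-SVP with the class's median added, as in eight of ten or more of these steps. Held against this step: the sum, 8.7 kcal/mol, lies 0.5 kcal/mol from the barrier at B3LYP-D3(BJ)/def2-SVP, 9.2 kcal/mol: inside the allowance. With the geometries unchanged, a better level, ωB97M-V/def2-TZVP, gives this step a barrier of 17.0 kcal/mol.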